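Read from the structures as drawn, this case is defined by what sits on each reacting atom. In `COC(=O)[N-:2][N+:1](C)=[CH2:6]` the chain runs C6, N1, N2. C6 is a methylene end that carries only hydrogens and is doubly bonded to N1. N1 carries a methyl group and a positive formal charge. N2 carries a negative formal charge and the ester group. In `FC(F)(F)C[C:4]#[CH:3]` the triple bond joins C3 and C4. C3 is the terminal carbon and bears one hydrogen, while C4 bears a trifluoroethyl group, with a methylene carbon between C4 and the trifluoromethyl group. The two ends of the chain, C6 and N2, each need an alkyne carbon, and there are two ways of assigning them.

The substituted carbon at carbon path is drawn as `COC(=O)[N-:2][N+:1](C)=[CH2:6].FC(F)(F)C[C:4]#[CH:3]>>COC(=O)[N:2]1[N:1](C)[CH2:6][C:4](CC(F)(F)F)=[CH:3]1`. Here C6-C4 forms and N2-C3 forms, and the trifluoroethyl group stands on a ring carbon bonded to C6. The substituted carbon at nitrogen path is drawn as `COC(=O)[N-:2][N+:1](C)=[CH2:6].FC(F)(F)C[C:4]#[CH:3]>>COC(=O)[N:2]1[N:1](C)[CH2:6][CH:3]=[C:4]1CC(F)(F)F`. Here C6-C3 forms and N2-C4 forms, and the trifluoroethyl group stands on a ring carbon bonded to N2. On both paths C6-N1 drops to a single bond, and C4-C3 is drawn triple on the one side and double on the other. Each product, `COC(=O)N1C=C(CC(F)(F)F)CN1C` and `COC(=O)N1C(CC(F)(F)F)=CCN1C`, has a five-membered ring.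

The forecaster reasoned that the trifluoromethyl group would pull electron density out of the alkyne through the intervening carbon. It reasoned that the alkyne would then act as the electron-poor partner. The leading orbital interaction should be that of the filled orbital of the nitrogen partner with the empty orbital of the alkyne. The forecaster argued that the filled orbital would have its largest coefficient on N2. The empty orbital should have its largest coefficient on C3, and that carbon should also be the most electrophilic atom of the alkyne. Pairing those atoms would join N2 to C3 and leave C6 to join C4. The forecaster argued in addition that C3 would be the least encumbered point of the alkyne. Bringing C4 toward N2 would press the trifluoroethyl group against the ester group, while placing C4 beside C6 would avoid that contact. The forecaster expected that the substituted carbon at carbon path would have the lower barrier.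

For the energies that follow, the setting, unless another is named: electronic energy, ωB97M-V/def2-TZVP//B3LYP-D3(BJ)/def2-SVP, the gas phase, with a barrier measured from the separated molecules. On the two barriers, the blind forecast that the substituted carbon at carbon path would have the lower barrier does not hold: the barrier in electronic energy above the separated molecules at ωB97M-V/def2-TZVP//B3LYP-D3(BJ)/def2-SVP in the gas phase on the substituted carbon at nitrogen path, 6.5 kcal/mol, and that on the substituted carbon at carbon path, 6.1 kcal/mol, are about the same.

How far have the new bonds come at each saddle point? The bond orders are of Wiberg's kind, in the IAO basis, at B3LYP-D3(BJ)/def2-SVP. The optimised saddle point shows lengths of 2.35 Å for C6-C4 and 2.20 Å for N2-C3 at the transition state of the substituted carbon at carbon path. C6-C4 has covered 26% of the way to its product bond order, and N2-C3 has covered 24% of the way to its product bond order. At the transition state of the substituted carbon at carbon path, C6-C4 and N2-C3 are about equally far along.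

The saddle point of the other path shows lengths of 2.26 Å for C6-C3 and 2.35 Å for N2-C4 at the transition state of the substituted carbon at nitrogen path. C6-C3 has covered 28% of the way to its product bond order, and N2-C4 has covered 20% of the way to its product bond order.

Setting the two barriers side by side, the barrier in electronic energy above the separated molecules at ωB97M-V/def2-TZVP//B3LYP-D3(BJ)/def2-SVP in the gas phase of the substituted carbon at carbon path and that of the substituted carbon at nitrogen path lie 0.4 kcal/mol apart, which counts as about the same. The substituted carbon at carbon path and the substituted carbon at nitrogen path lie too close to name a winner. On where the saddle points sit along the reaction coordinate, the transition state is early in both paths.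

For the two ring products, the reaction energy in electronic energy between the separate, relaxed molecules of the two sides at ωB97M-V/def2-TZVP//B3LYP-D3(BJ)/def2-SVP in the gas phase on the substituted carbon at nitrogen path, -69.0 kcal/mol, and that on the substituted carbon at carbon path, -68.3 kcal/mol, are about the same. A last comparison takes the barriers at the level that supplied the geometries: the barrier in electronic energy above the separated molecules at B3LYP-D3(BJ)/def2-SVP in the gas phase on the substituted carbon at nitrogen path, -0.1 kcal/mol, and that on the substituted carbon at carbon path, 0.2 kcal/mol, are about the same.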